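A: `N#C[C@H:3]1[C@H]2CC[N:9]21>>N#C[C-:3]1[C@H]2CC[NH+:9]21` is the first reaction, `C1O[C@H]1[CH2:10][C:4]#[N:7]>>C1O[C@H]1[CH2:10][N+:7]#[C-:4]` the second reaction. Both starting molecules bear a cyano group and a ring system with one heteroatom in it.

B: Start with the molecule that holds N9, and say what sits around that nitrogen.

A: What goes in is `N#C[C@H:3]1[C@H]2CC[N:9]21`. It is a bicyclic amine. A three-membered ring and a four-membered ring are fused along one carbon-nitrogen bond. N9 is the nitrogen at that fusion: it has three carbon neighbours and bears no hydrogen. C3 is the aziridine carbon that belongs to one ring alone. It is bonded to N9, to the bridgehead carbon, to the cyano group and to H3.

B: Name the bonds that change at H3.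

A: C3-H3 breaks and N9-H3 forms. H3 goes from a carbon to the nitrogen bonded to that carbon. Every ring bond and the triple bond of the cyano group are drawn alike on both sides of the arrow.

B: Then the formal charges on C3 and N9 in the product.

A: The product is `N#C[C-:3]1[C@H]2CC[NH+:9]21`. C3 keeps three neighbours and takes a negative formal charge, with the cyano group still attached. N9 now has four neighbours, the former H3 among them, and a positive formal charge. The two charged atoms are bonded to each other, and the molecule is neutral overall. C3 is drawn with a stereo mark in the reactant and has none in the product, while the bridgehead carbon keeps its mark.

B: Count the hydrogens on C3 and on the other ring carbons of the reactant.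

A: One on C3, one on the bridgehead carbon, and two on each of the two methylene groups of the azetidine ring: six bonds to hydrogen. The level is ωB97M-V/def2-TZVP on geometries from B3LYP-D3(BJ)/def2-SVP in the gas phase throughout; each barrier is counted from the minimum at the reactant end of the path. Zero-point and thermal terms come from a frequency calculation at B3LYP-D3(BJ)/def2-SVP, at 298.15 K. From electronic energy to free energy, the first reaction's barrier in kcal/mol reads 59.3 (electronic energy), 55.8 (zero-point energy added), 55.9 (enthalpy), 55.8 (free energy, harmonic, 1 atm), 55.8 (free energy, low modes after Grimme, 1 M).

B: Now the epoxide, beginning at C10.

A: What goes in is `C1O[C@H]1[CH2:10][C:4]#[N:7]`. An oxirane, a three-membered ring with one oxygen, carries a side chain on one of its carbons. C10 is the methylene group of that chain, bonded to the ring carbon on one side and to C4 on the other. C4 and N7 make up the cyano group, joined by a triple bond, with N7 at the open end.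

B: The bonds at C10, please.

A: C4-C10 breaks and N7-C10 forms. The cyano group stays whole and changes the atom through which it holds on to C10. The product is `C1O[C@H]1[CH2:10][N+:7]#[C-:4]`, an isocyanide. N7 is bonded to C10 and bears a positive formal charge; C4 is the terminal atom and bears a negative one. The triple bond between C4 and N7 is drawn on both sides, and so are the oxirane ring and the stereo mark on its substituted carbon.

B: And the hydrogens on C10 and on the oxirane ring?

A: Two on C10, two on the ring methylene group and one on the ring carbon that bears the chain: five bonds to hydrogen, each drawn alike on both sides. The barrier of the second reaction, kind by kind, in kcal/mol: 58.6 (electronic energy), 56.5 (with zero-point energy), 56.6 (enthalpy), 56.4 (free energy, harmonic, 1 atm), 56.4 (free energy, low modes after Grimme, 1 M). A move of the standard state from 1 atm to 1 M changes neither free-energy barrier: one species goes in and one saddle point comes out in each reaction. Apart from the standard state, the last step moves the first reaction's barrier by 0.0 and the second's by 0.0 kcal/mol: the low modes' treatment after Grimme.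

B: Set the two cyano groups and the two heterocycles side by side.

A: Both reactants are nitriles that contain a three-membered heterocycle, and both products show a positive nitrogen bonded to a negative carbon. In the first reaction the cyano group is a bystander on the carbon that gives up its hydrogen, and the ring nitrogen takes part. In the second reaction the cyano group itself is what moves, and the ring oxygen is a bystander. The first reactant is bicyclic with two nitrogen atoms; the second is monocyclic with one nitrogen and one oxygen. Going by the atoms at the ends of the changing bonds, one or more of the bonds that form or break in the first reaction end at a hydrogen atom, in the second reaction none does; both start from one molecule and end as one.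

B: Place the move of H3 among its kin, then the turn at C10.

A: With H3 passing from C3 to N9, among the 624 reactions from one molecule, where a hydrogen goes from carbon to nitrogen, the zero-point step has a median of -3.9 and its first and last tenth at -4.9 and -3.1 kcal/mol: the first reaction's, -3.5 kcal/mol, lies between these two tenths. For the cyano group turning round at C10, among the 5,257 reactions from one molecule with no hydrogen among the atoms whose bonds form or break the zero-point step has a median of -1.9 and its first and last tenth at -3.3 and -0.8 kcal/mol: the second reaction's, -2.1 kcal/mol, lies between these two tenths. Hydrogen move beside cyano turn, zero-point energy shifts the first reaction's barrier by -3.5 and the second reaction's by -2.1 kcal/mol; 1.4 kcal/mol lies between the two steps, and the lower one is the first reaction's.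

B: Bring in C3-H3, the bond that breaks, and the hydrogen counts.

A: Taking the bonds to hydrogen counted off the drawings, above 2,500 cm-1 the first reaction has six modes in the reactant and five at the saddle point, the second five and five; in both the first count equals the number of bonds to hydrogen atoms. Sorted into stretches to hydrogen and everything else, of the two zero-point steps the modes above 2,500 cm-1 give -4.5 in the first reaction and +0.2 kcal/mol in the second, 4.7 kcal/mol apart, the lower in the first reaction; all other modes together give +1.0 in the first and -2.3 kcal/mol in the second. As in 79 of 100 pairs of this kind, the reaction with a hydrogen among the atoms whose bonds form or break has the lower zero-point step. The modes above 2,500 cm-1 are the stretches of the bonds to hydrogen; in the first reaction the one such bond that breaks has no stretch of that kind at the saddle point: it has become the motion over the barrier, which carries no zero-point energy: so the first reaction's barrier with zero-point energy falls. Across the bicyclic nitrile and the epoxide nitrile, the two barriers lie within 1.0 kcal/mol of each other at both ends of the series, in electronic energy and in free energy (low modes after Grimme, 1 M).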